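Student: How far along its path does the saddle point of this step lie, and does the step go with the others of its class?

Tutor: Let us begin at the reactant end of the path, where every bond is still as drawn, and keep the whole reaction in view: `COC(=O)CC[C:7](C)=[O+:9][BH3-:5]>>COC(=O)CC[C@H:7](C)[O:9][BH2:5]`. As drawn, from left to right, this step is a hydride shift from boron to carbon in the Lewis adduct of a borane and a carbonyl compound.

Take the left side atom by atom. A single species stands there, `[BH3-:5][O+:9]=[C:7](C)CCC(=O)OC`, and the reacting atoms lie at one end of it. C7 is the carbonyl carbon, joined to O9 by a double bond. Beside that bond, C7 carries two carbon groups: a methyl group, and a chain of two methylene groups that ends in a methyl ester. O9 is bonded to C7 and to B5, and it bears a formal positive charge. B5 bears a formal negative charge and carries three hydrogens. H5 is the one of these three that takes part in the step; the other two stay on boron. The ester group carries no label, and none of its bonds stands among those that change.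

Now read across to the right side, `[BH2:5][O:9][C@@H:7](C)CCC(=O)OC`. H5 has moved from boron to carbon: the H5-C7 bond forms and the B5-H5 bond breaks. One bond forms and one bond breaks, and both belong to the same hydrogen. B5 and C7 are both bonded to O9, so H5 travels between two atoms that share one neighbour. The C7-O9 bond drops to a single bond. O9 stays attached to B5, and both formal charges are gone from the drawing. B5 now carries two hydrogens and O9. C7 now carries four different groups, namely the former H5, O9, the methyl group and the chain, and the product is drawn with one definite configuration at that carbon. The chain and its methyl ester appear on the right exactly as they did on the left.

How far a bond has come means the share that it has made of its change in Wiberg bond order between the path's two ends; energies are electronic, at B3LYP-D3(BJ)/def2-SVP, in the gas phase, counted from the minimum at the reactant end of the path. This step's barrier is 16.3 kcal/mol and its reaction energy -31.5 kcal/mol. The saddle point in numbers: H5-C7 2.03 Å (bond order 0.07) and B5-H5 1.24 Å (bond order 0.86). On the mean the two forming and breaking bonds have come 8% of their way at the saddle point; the 180 steps of its class computed alike show a median of 11%, eight of ten between 4% and 14%: this step lies inside that span. Cut in two at their median reaction energy, -37.6 kcal/mol, these steps part so: the more downhill half has its saddle points at a median of 12%, the other half at 9%: 3 points apart, the more downhill half the further along, but step by step the tie is weak (a correlation of -0.23 between reaction energy and progress; short of -0.50): in this class the two halves do not part clearly; this step is of the less downhill half. Beside two other classes computed alike, from the most downhill on, each with its median reaction energy and the median of how far the bonds have come at its saddle points: this step's class, 180 steps: -37.6 kcal/mol, 11%; a transfer of two hydrogens from an amine borane to a carbonyl group, 151 steps: -16.4 kcal/mol, 38%; an uncatalysed transfer of two hydrogens from an alcohol to a carbonyl group, 93 steps: +5.8 kcal/mol, 51%. Within 7 points of the median of this step's class: there lie eight of ten or more of its steps, and so much a next step of the class has to allow for.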